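Student: What happens to `Clc1ccccc1C[C:2]#[CH:9].C[S:6][OH:4]>>C[S@:6]([C:2](Cc1ccccc1Cl)=[CH2:9])=[O:4]` when the chlorine on the ring is replaced by fluorine?

Tutor: Start with the bonds that have to be made and broken. C9-H4 forms, C2-S6 forms, and O4-H4 breaks. Put plainly, the terminal alkyne carbon C9 takes the hydrogen H4 from O4, and the sulfur S6 attaches to the inner alkyne carbon C2.

Only one atom separates the two reactions. The 2-chlorophenyl member starts from `C#CCc1ccccc1Cl` and the 2-fluorophenyl member from `C#CCc1ccccc1F`, and in both the other partner is `CSO`.

Now find the halogen. It stands on the benzene ring, on the carbon next to the ring carbon that carries the methylene group, and that methylene group is bonded to C2. The halogen sits on none of the atoms that gain or lose a bond, and on no neighbour of one: it is further off.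

That leaves two open questions. Does a swap at that distance reach the barrier? And does it reach the bonds at the transition state?

Take the barrier now. The setting, unless another is named: electronic energy, ωB97M-V/def2-TZVP//B3LYP-D3(BJ)/def2-SVP, the gas phase; a barrier is measured from the complex of the two partners. Comparing the two members in the calculation, from the 2-fluorophenyl member to the 2-chlorophenyl member the barrier in electronic energy above the complex of the two partners at ωB97M-V/def2-TZVP//B3LYP-D3(BJ)/def2-SVP in the gas phase goes down by 1.3 kcal/mol, from 18.9 kcal/mol to 17.6 kcal/mol.

Next, hold one transition state beside the other, bond by bond. Begin with C2-S6, the new bond on the carbon that carries the methylene group, then go on to C9-H4 and O4-H4, the two bonds that share H4. How long is each one, and how far has each come? By bond order is meant the Wiberg bond order in the IAO basis, at B3LYP-D3(BJ)/def2-SVP. Setting the two optimised structures side by side, the two members are about the same in the C9-H4 distance, the C2-S6 distance, the O4-H4 distance, the share of its change in bond order that C9-H4 has made, the share of its change in bond order that C2-S6 has made and the share of its change in bond order that O4-H4 has made, all at the transition state.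

Stay with H4 as it passes from O4 to C9. Within each member, which of its two bonds has come further? At the transition state of the 2-fluorophenyl member, O4-H4 and C9-H4 are about equally far along. For the other member, at the transition state of the 2-chlorophenyl member, O4-H4 and C9-H4 are about equally far along.

Where does the step end? The reaction energy in electronic energy between the minima at the two ends of the path at ωB97M-V/def2-TZVP//B3LYP-D3(BJ)/def2-SVP in the gas phase for the 2-fluorophenyl member, -25.5 kcal/mol, and that for the 2-chlorophenyl member, -24.5 kcal/mol, are about the same.

One more pair of barriers remains for you to set beside the earlier two: the 2-fluorophenyl member has a 16.1 kcal/mol barrier in electronic energy above the complex of the two partners at B3LYP-D3(BJ)/def2-SVP in the gas phase for the 2-fluorophenyl member, and the 2-chlorophenyl member has a 14.0 kcal/mol barrier in electronic energy above the complex of the two partners at B3LYP-D3(BJ)/def2-SVP in the gas phase for the 2-chlorophenyl member.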